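Which bonds have to be made and which broken in `CC(=O)OC[S@@:2]([CH2:5][C:6](C)=[CH2:7])=[N:8]C(C)=O>>CC(=O)OC[S:2][N:8](C(C)=O)[CH2:7][C:6](C)=[CH2:5]`?

The step drawn here, read from left to right, is a [2,3] rearrangement of an allyl sulfilimine to an N-allyl sulfenamide.

C7-N8 forms and C5-S2 breaks. C7 is the terminal methylene carbon of the alkene in the reactant, and N8 is the sulfilimine nitrogen. C5 is the methylene carbon that ties the chain to sulfur.

What changes along the chain of three carbons? C6 stands in the middle of it and bears a methyl group. C6-C5 rises to a double bond, and C7-C6 drops to a single bond. C5 becomes the terminal methylene carbon of the product's alkene, and C7 becomes the methylene carbon on nitrogen.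

What sits at sulfur and nitrogen? In the reactant, S2 is drawn as a stereocentre with an acetoxymethyl group, C5 and a double bond to N8, and N8 bears an acetyl group. In the product, the sulfur-nitrogen bond is drawn single. S2 has two neighbours, the acetoxymethyl carbon and N8, and N8 has three: S2, C7 and the acetyl carbon.

Every structure stays as optimised in the gas phase; a solvent model changes the energy alone; one level serves throughout, B3LYP-D3(BJ)/def2-SVP, and the energies are electronic; the zero of every barrier is the reactant at its lowest located minimum.

This step's barrier stands at 15.5 kcal/mol in a conductor-like polarizable continuum model of acetonitrile and at 15.2 kcal/mol in the SMD (solvation model based on density) continuum model of acetonitrile: the change of model shifts the barrier by -0.3 kcal/mol.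

Looking at all 70 counted steps of this class, eight of ten shifts lie from -0.8 kcal/mol to -0.4 kcal/mol, around a median of -0.7 kcal/mol; this step belongs to those counted and lies above that span.

Should a further step of the class come up, take 0.7 kcal/mol off its barrier in the conductor-like model of acetonitrile to estimate the one in the SMD model of acetonitrile; the margin that goes with the estimate is 0.3 kcal/mol, the span's greatest distance from the median; the margin is on the shift alone, not on how true either model is.

For the step at hand, 15.5 kcal/mol less 0.7 kcal/mol gives 14.8 kcal/mol, beside 15.2 kcal/mol computed in the SMD model of acetonitrile; the two lie 0.4 kcal/mol apart, outside the margin; had nothing been taken off, only 0.3 kcal/mol would lie between the two: this step is served better without the rule. On the same geometries the more reliable ωB97M-V/def2-TZVP puts this step's gas-phase barrier 9.3 kcal/mol higher than B3LYP-D3(BJ)/def2-SVP does.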